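Look at the reactant with me: `[H]/N=[C:2](/[NH2:3])[CH2:7]C[C:4](C)=[O:5]`. At one end you have an amidine carbon, C2, which carries an imine nitrogen and the amino nitrogen N3, and N3 holds the hydrogen H3. C2 is bonded to the methylene carbon C7. One further methylene group along the chain you reach C4, the ketone carbon, with its oxygen O5 and a methyl group.

Now the products: `C[C:4]1([OH:5])C[CH2:7]1` and `N=[C:2]=[NH:3]`. What has to happen? C7-C2 breaks, so the amidine end departs as a small molecule of its own. C7-C4 forms, and a ring of three carbons closes. N3-H3 breaks and O5-H3 forms, so the hydrogen crosses from nitrogen to oxygen. C4-O5 drops to a single bond, and C2-N3 rises to a double bond. Count the reacting atoms round, C2, N3, H3, O5, C4, C7, and you see the ring of six atoms at the transition state.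

Four bonds are made or lost in the same step. How high is the climb? A word on conventions: what follows is electronic energy at ωB97M-V/def2-TZVP on geometries from B3LYP-D3(BJ)/def2-SVP in the gas phase wherever nothing else is named, with each barrier counted from the minimum at the reactant end of the path. For this step the saddle point stands at a barrier of 92.1 kcal/mol in electronic energy above the minimum at the reactant end of the path at ωB97M-V/def2-TZVP//B3LYP-D3(BJ)/def2-SVP in the gas phase. And where do you land on the other side? The products come with a reaction energy of 42.9 kcal/mol in electronic energy between the minima at the two ends of the path at ωB97M-V/def2-TZVP//B3LYP-D3(BJ)/def2-SVP in the gas phase.

What number was available to you beforehand, from related reactions alone? You need to know what counts as related.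

The members of the class share this much: C7-C4 and O5-H3 form, C7-C2 and N3-H3 break, and C2-N3 and C4-O5 change their bond order, from one reactant molecule, in the RGD1 data set, computed anew at B3LYP-D3(BJ)/def2-SVP. Nothing else is shared by rule. The numbers of the class are counted over 47 of the reactions of this class from the RGD1 data set that we have computed anew, each with a path of our own that joins its two ends.

The anchor that this set offers you is a median barrier of the class of 69.4 kcal/mol in electronic energy above the minimum at the reactant end of the path. Toward the top of the spread you find a 90th-percentile barrier of the class of 89.9 kcal/mol. How did the card do for our case? Here the class card's estimate of 69.3 kcal/mol for the barrier in electronic energy above the minimum at the reactant end of the path at ωB97M-V/def2-TZVP//B3LYP-D3(BJ)/def2-SVP in the gas phase, made without this reaction, came out 22.8 kcal/mol too low. How good is such a card over its own set? The test yields a mean absolute error of 12.1 kcal/mol for the card's own estimate of the barrier in electronic energy (the median of the other members), each member left out in turn.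

Now the geometry, and one definition: by bond order is meant the Wiberg bond order in the IAO basis, at B3LYP-D3(BJ)/def2-SVP. Where on the path does the saddle point lie? In the calculation, the transition state is late.

Take the hydrogen. For the bond to oxygen, the class card's estimate of 1.57 Å for O5-H3 at the transition state, made without this reaction, came out 0.55 Å too long. For the bond to nitrogen, the class card's estimate of 1.08 Å for N3-H3 at the transition state, made without this reaction, came out 0.60 Å too short. The spread of the set gives you a 90th-percentile O5-H3 length of 1.73 Å at the transition states of the class and a 90th-percentile N3-H3 length of 1.46 Å. How do the two bonds to H3 compare in progress? By bond order, N3-H3 and O5-H3 are about equally far along at the transition state.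

Then the carbon skeleton. For the ring-closing bond, the class card's estimate of 1.97 Å for C7-C4 at the transition state, made without this reaction, came out 0.10 Å too short. For the bond to the amidine carbon, the class card's estimate of 2.39 Å for C7-C2 at the transition state, made without this reaction, came out 0.08 Å too long. Which of these two has come further? By the same yardstick, at the transition state, C7-C2 is further along than C7-C4. And the hydrogen against the ring closure? There, at the transition state, O5-H3 is further along than C7-C4. The optimised saddle point itself has C7-C4 at 2.07 Å and O5-H3 at 1.02 Å and C7-C2 at 2.31 Å and N3-H3 at 1.68 Å at the transition state.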